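Bonds to make and break in `O=[C:5]=[CH:2]Cl.C1CCC(C[CH:8]=[O:1])C1>>O=[C:5]1[C@H:2](Cl)[C@H:8](CC2CCCC2)[O:1]1`: C2-C8 forms, C5-O1 forms, C2-C5 drops to a single bond, C8-O1 drops to a single bond. Two bonds form and none breaks in the drawing, so all the atoms of both reactants end up in the one product. One reactant is `O=[C:5]=[CH:2]Cl`, a ketene: C5 is double-bonded to both C2 and the unlabelled oxygen, and C2 carries one hydrogen and the chlorine. The other reactant is `C1CCC(C[CH:8]=[O:1])C1`, an aldehyde: C8 carries O1 as its double-bonded oxygen, one hydrogen, and a methylene link to a cyclopentane ring. Neither drawn structure carries a formal charge.

Count neighbours, atom by atom. C5 starts with two and ends with three, the new one being O1. C2 starts with three and ends with four, the new one being C8. C8 starts with three and ends with four, the new one being C2. O1 starts with one and ends with two, the new one being C5. C5 keeps its double bond to the unlabelled oxygen, which becomes the carbonyl oxygen of the product. The chlorine and the hydrogen stay on C2. The methylene link and the cyclopentane ring carry no labels and take part in no bond change.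

Walk round the labelled atoms: C5 to C2, C2 to C8, C8 to O1, O1 to C5. That walk closes a ring, so the product `O=[C:5]1[O:1][C@@H:8](CC2CCCC2)[C@H:2]1Cl` is a four-membered ring of three carbons and one oxygen, a lactone with the chlorine on the carbon next to the carbonyl. As drawn, C2 and C8 are both stereocentres. How high is the pass from the complex of the two reactants to this ring?

Energies are electronic, at B3LYP-D3(BJ)/def2-SVP; the barrier is counted from the complex of the two partners; each number in a solvent rests on single points at the gas-phase geometries and is set against the gas phase; 0.5 kcal/mol or less counts as about the same. This step has a barrier of 19.5 kcal/mol in the gas phase. The conductor-like model lowers the barrier by 1.6 kcal/mol in acetonitrile and lowers it by 0.8 kcal/mol in toluene. SMD lowers the barrier by 2.5 kcal/mol in acetonitrile and lowers it by 1.4 kcal/mol in toluene. For acetonitrile SMD leaves the barrier 0.9 kcal/mol below the conductor-like model's, the larger of the two gaps between the models. Charges are IAO charges. The labelled atoms are the ketene carbons C5 and C2, the aldehyde carbon C8 and the aldehyde oxygen O1; at them C2-C8 forms, C5-O1 forms, C2-C5 drops to a single bond and C8-O1 drops to a single bond. Signs aside, the labelled atoms bear about as much charge at the transition state as at the reactant end of the path. In every 100 steps computed alike whose labelled atoms bear about as much charge, signs aside, at the transition state, acetonitrile in the conductor-like model lowers the barrier in 51, raises it in 16 and leaves it about the same in 33: this step belongs to the 51 with the lower barrier; in SMD acetonitrile lowers this step's barrier.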